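Start with the groups you can read off the drawing, on and next to the atoms that react: `[BH3-:1][NH3+:8].C/[N:3]=[CH:7]/C1CC1>>[BH2:1][NH2:8].C[NH:3][CH2:7]C1CC1`. The step drawn here, read from left to right, is a transfer of two hydrogens from an amine borane to an imine.

What does the amine borane bring? Look at B1 and N8, joined to each other. B1 carries three hydrogens, one of them H1, and is drawn with a formal negative charge. N8 carries three hydrogens, one of them H8, and is drawn with a formal positive charge. Nothing else sits on this molecule: it holds no carbon, and each of its two heavy atoms has the other as its one heavy neighbour.

And the imine? Its double bond joins N3 and C7. N3 carries a methyl group and no hydrogen. C7 carries one hydrogen and a cyclopropyl group, a three-membered carbon ring attached through one of its ring carbons.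

Which bonds change? Two break and two form. H8-N8 breaks and H8-N3 forms, taking H8 from N8 to N3. B1-H1 breaks and H1-C7 forms, taking H1 from boron to carbon. C7-N3 drops to a single bond.

What is new on the right? The amine borane has become a neutral molecule with two hydrogens on B1, two on N8 and no formal charges, B1 and N8 still linked and drawn with one line. The imine has become an amine: N3 now bears the former H8 beside its methyl group, and C7 bears the former H1 beside its original hydrogen and the cyclopropyl group.

The geometries come from B3LYP-D3(BJ)/def2-SVP; the barriers, electronic energies in the gas phase, count from the separated molecules. +4.4 kcal/mol: by so much this step's barrier moves from B3LYP-D3(BJ)/def2-SVP, 6.5 kcal/mol, to B3LYP-D3(BJ)/def2-TZVP, 10.9 kcal/mol. Of its class 44 steps are computed alike: for them that move has a median of +4.4 kcal/mol, and eight of ten lie between +4.1 kcal/mol and +5.1 kcal/mol: this step lies inside that span. In eight of ten or more of these steps the class's median, added to the barrier at B3LYP-D3(BJ)/def2-SVP, gave the barrier at B3LYP-D3(BJ)/def2-TZVP to within 0.7 kcal/mol: on a next step of the class computed alike allow for that much. Held against this step: the sum, 10.9 kcal/mol, lies 0.0 kcal/mol from the barrier at B3LYP-D3(BJ)/def2-TZVP, 10.9 kcal/mol: inside the allowance.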